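Two bonds to make and break in `CC(C)C[C:9](=[C:2](C)[CH3:7])[CH:3]=[O:8]>>CC(C)C/[C:9]([C:2](C)=[CH2:7])=[CH:3]/[OH:8]`: H7-O8 has to form and H7-C7 has to break. The step drawn here, read from left to right, is a [1,5] sigmatropic shift of hydrogen from a methyl group, cis to the carbonyl group, to the oxygen of an enone or enal, giving a dienol. The reactant `C[C:2]([CH3:7])=[C:9]([CH:3]=[O:8])CC(C)C` is an enal whose carbon-carbon double bond, C2-C9, carries four carbon substituents. C2 bears two methyl groups: C7, which carries H7, and an unlabelled one. C9 bears an isobutyl group and the aldehyde carbon C3. C3 has one hydrogen of its own and is double-bonded to O8, the atom that receives H7. The path of the shift runs along the chain C7, C2, C9, C3, O8. In the product `[CH2:7]=[C:2](C)/[C:9](=[CH:3]\[OH:8])CC(C)C`, C7-C2 rises to a double bond, leaving C7 a terminal methylene end, and C9-C3 rises to a double bond. C2-C9 drops to a single bond linking the two alkenes, C3-O8 drops to a single bond, and O8 now bears the former H7 as a hydroxyl group on C3. On geometries from B3LYP-D3(BJ)/def2-SVP throughout: electronic energies in the gas phase, with barriers from the reactant at its lowest located minimum. The barrier of this step: 29.3 kcal/mol at M06-2X/def2-TZVP; 29.5 kcal/mol at ωB97M-V/def2-TZVP; the move, +0.2 kcal/mol. The moves of 225 steps computed alike in its class have the median +0.5 kcal/mol; between +0.2 kcal/mol and +0.8 kcal/mol fall eight of ten moves: this step lies at the lower edge of that span. On a next step computed alike the M06-2X/def2-TZVP barrier and the class's median together estimate the barrier that ωB97M-V/def2-TZVP would give, allowance 0.3 kcal/mol: in the class itself that held for eight of ten or more of the steps. If nothing is added, this step's barrier at M06-2X/def2-TZVP is 0.2 kcal/mol off the one at ωB97M-V/def2-TZVP; once the median is added the distance is 0.3 kcal/mol (the sum: 29.8 kcal/mol): within the allowance; on this step the median added makes the miss larger, not smaller. This step is itself among the 225 steps counted.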